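Start with what sits around the reacting atoms in `C[Si](C)(C)[C@H:8]([CH:7]=[CH2:1])[O:3][C:4](C)=[CH2:5]`. C8 carries the trimethylsilyl group, one hydrogen, the vinyl group made of C7 and C1, and the oxygen O3. O3 is tied on its other side to C4, which bears a methyl group and the terminal methylene C5. So an allyl unit and an enol ether unit share one oxygen, and the two free methylene ends, C1 and C5, are the atoms that can meet.

The product `C[Si](C)(C)/[CH:8]=[CH:7]\[CH2:1][CH2:5][C:4](C)=[O:3]` shows what has to happen. C5-C1 forms and O3-C8 breaks. C4-O3 rises to a double bond and becomes the ketone carbonyl, while C5-C4 drops to a single bond. C8-C7 rises to a double bond, now a vinylsilane, and C7-C1 drops to a single bond. At the saddle point the reacting atoms form a ring of six atoms with a chair shape.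

The geometries, saddle point and minima alike, were optimised at B3LYP-D3(BJ)/def2-SVP in the gas phase; every other level is a single point on those structures. How high is the climb, and how does the number differ from one level to another? A word on bookkeeping comes in here: unless something else is named, an energy here is an electronic energy at B3LYP-D3(BJ)/def2-SVP in the gas phase, and a barrier is counted from the reactant at its lowest located minimum.

For the geometry's own level the result is a barrier in electronic energy above the reactant at its lowest located minimum at B3LYP-D3(BJ)/def2-SVP in the gas phase that comes to 27.7 kcal/mol. The ketone side comes out with a reaction energy of -21.9 kcal/mol in electronic energy between the separate, relaxed molecules of the two sides at B3LYP-D3(BJ)/def2-SVP in the gas phase.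

What does the triple-zeta basis set with the same functional give? Here the calculation finds a barrier in electronic energy above the reactant at its lowest located minimum at B3LYP-D3(BJ)/def2-TZVP//B3LYP-D3(BJ)/def2-SVP in the gas phase that comes to 26.7 kcal/mol. As for the difference, set against B3LYP-D3(BJ)/def2-SVP, B3LYP-D3(BJ)/def2-TZVP//B3LYP-D3(BJ)/def2-SVP moves the barrier, counted from the reactant at its lowest located minimum, by 0.9 kcal/mol, which counts as about the same, both in electronic energy in the gas phase.

Next in line, with the geometry's own basis set, stands a barrier in electronic energy above the reactant at its lowest located minimum at PBE0-D3(BJ)/def2-SVP//B3LYP-D3(BJ)/def2-SVP in the gas phase that comes to 31.0 kcal/mol. Set against B3LYP-D3(BJ)/def2-SVP, PBE0-D3(BJ)/def2-SVP//B3LYP-D3(BJ)/def2-SVP raises the barrier, counted from the reactant at its lowest located minimum, by 3.3 kcal/mol, both in electronic energy in the gas phase.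

Then a level with another functional and another basis set, where the same step has a barrier in electronic energy above the reactant at its lowest located minimum at M06-2X/6-31G(d)//B3LYP-D3(BJ)/def2-SVP in the gas phase that comes to 34.3 kcal/mol. Set against B3LYP-D3(BJ)/def2-SVP, M06-2X/6-31G(d)//B3LYP-D3(BJ)/def2-SVP raises the barrier, counted from the reactant at its lowest located minimum, by 6.7 kcal/mol, both in electronic energy in the gas phase.

The remaining level yields a barrier in electronic energy above the reactant at its lowest located minimum at ωB97M-V/def2-TZVP//B3LYP-D3(BJ)/def2-SVP in the gas phase that comes to 33.9 kcal/mol. Set against B3LYP-D3(BJ)/def2-SVP, ωB97M-V/def2-TZVP//B3LYP-D3(BJ)/def2-SVP raises the barrier, counted from the reactant at its lowest located minimum, by 6.2 kcal/mol, both in electronic energy in the gas phase.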